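`[Au+:4]<-1(<-[C:2]2N(C=CN2c2c(cccc2C)C)c2c(C)cccc2C)<-[C:3](c2c([NH2:5])cc(/C=C/C(=O)/C=C/c3cccc(c3)N)cc2)#[C:1]1C`

Next to the metal sit the ligand carbon C2 and the alkyne C3-C1, which Au4 holds side-on. Here is the step in full: `[Au+:4]<-1(<-[C:2]2N(C=CN2c2c(cccc2C)C)c2c(C)cccc2C)<-[C:3](c2c([NH2:5])cc(/C=C/C(=O)/C=C/c3cccc(c3)N)cc2)#[C:1]1C>>[Au:4]([C:3]1c2ccc(/C=C/C(/C=C/c3cc(ccc3)N)=O)cc2[NH2+:5][C:1]=1C)<-[C:2]1N(c2c(C)cccc2C)C=CN1c1c(C)cccc1C`. At the start Au4 bears a dixylyl imidazolylidene carbene. The source of the energies and structures is a neural network potential, OrbMol v2. The alkyne carbon C1 carries a methyl group, and C3 sits on an aryl ring with the amino nitrogen N5 on the neighbouring ring carbon. That aryl ring also carries a dienone chain that ends in an aminophenyl ring. The whole is a cation with one charge, computed without a counterion. The step is the closure of a five-membered ring by a neighbouring heteroatom on a gold-bound alkyne. In the drawing C1-N5 forms, and Au4-C1 breaks. The new ring holds N5, C1, C3 and the aryl carbons between them. In the drawn end form, gold sits on C3 and on the ligand carbon C2, and N5 still carries its hydrogens.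

The drawing leaves some things open. How far is N5 from C1 at the top, and how much has gold let go of C1 by then? Does gold settle onto C3 as the ring forms? What happens to the alkyne? What does the step cost, and how far downhill does it end?

Start with the new contact. At the top C1-N5 is 2.31 Å, at the finish 1.52 Å. Then the bond that goes. Au4-C1 is 2.24 Å at the outset, 2.71 Å at the top and 3.07 Å at the finish. The gold link to C3 comes next. At the outset Au4-C3 is 2.24 Å, at the top 2.08 Å, at the finish 2.04 Å. The angle Au4-C3-C1 reads 106° at the top, against 74° at the outset and 130° at the finish. C3-C1 runs from 1.23 Å through 1.26 Å at the top to 1.33 Å. The angle C2-Au4-C3 is 173° at the top and 175° at the finish.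

Now the energies. OrbMol v2 approximates ωB97M-V/def2-TZVPD; a small network trained at that level on like steps corrected the electronic energies. The electronic energies hold no zero-point energy. Gas-phase electronic energy is meant, measured from the starting form, unless said otherwise. The step climbs over a 14.4 kcal/mol barrier in electronic energy. The path was traced from one initial conformer. The step ends 6.3 kcal/mol below its start in electronic energy. The same profile gives 20.7 kcal/mol in electronic energy for the reverse step. The correction enters the electronic energy only, and the thermal terms are the potential's own. Last comes a free energy barrier of 15.0 kcal/mol at 298 K and one atmosphere (low modes treated after Grimme), and in free energy at 298 K, the end minus the start is -1.3 kcal/mol.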